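We start with what the forecaster can see: the drawn structures, the bonds that change, the level, the medium and what is asked, with no number from the calculation in view. Here is the step on our board: `C[S@:1](=[O:8])[CH2:6][CH2:3]c1cccc(F)c1>>C[S:1][OH:8].Fc1cccc([CH:3]=[CH2:6])c1`. On the left, S1 carries a methyl group, O8 and C6. C6 is a methylene joined to C3, and C3 bears H3 and a benzene ring with fluorine meta to the chain. On the right stand two molecules. `[CH2:6]=[CH:3]c1cccc(F)c1` holds C3 and C6 in its vinyl group, and `C[S:1][OH:8]` keeps the methyl group, S1, O8 and H3. Reading across the arrow, H3-O8 forms, H3-C3 and C6-S1 break, S1-O8 drops to a single bond, and C3-C6 rises to a double bond. The step drawn here, read from left to right, is a sulfoxide syn elimination.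

From these structures the forecaster pictured one cyclic transition state in which O8 would take H3 from C3 as C6-S1 would break. The forecaster reasoned that the aryl group on C3 would stabilise carbanion-like character at that carbon and would conjugate with the forming double bond. The forecaster judged that the meta fluorine should add only a slight inductive effect. The barrier should therefore lie somewhat below that of an unactivated alkyl case. The forecaster expected a synchronous transition state with H3 roughly midway between C3 and O8. It expected H3-O8 to be the shorter of the two partial bonds to H3. The forecaster reasoned that the step should be somewhat endothermic, and it concluded that the transition state should be central.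

Now we turn to the calculation and walk through the drawing atom by atom: the two partners of H3, then sulfur, then the shape of the saddle point, then the energy. We take the carbon side of H3 to begin with, where the optimised structures have H3-C3 measuring 1.10 Å at the reactant end of the path, then H3-C3 measuring 1.36 Å at the transition state. The forecast of 1.35 Å for H3-C3 is 0.01 Å shorter than the calculated value and counts as a hit. On the oxygen side, the computed path has H3-O8 measuring 0.97 Å at the product end of the path, then, going back to the saddle point, H3-O8 measuring 1.26 Å at the transition state. The forecast of 1.25 Å for H3-O8 is 0.01 Å shorter than the calculated value and counts as a hit. Moving over to sulfur, the geometry gives C6-S1 measuring 1.86 Å at the reactant end of the path, then C6-S1 measuring 2.32 Å at the transition state.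

Lengths alone make awkward comparisons between different kinds of bond, so we want a second measure on the board. By bond order is meant the Wiberg bond order in the IAO basis, by charge the IAO charge, at B3LYP-D3(BJ)/def2-SVP. The three bonds of the drawing stand with an H3-O8 bond order of 0.43 at the transition state, an H3-C3 bond order of 0.44 and a C6-S1 bond order of 0.48. Between the two carbons we find a C3-C6 bond order of 1.32. The bond order of H3-C3 at the transition state, 0.44, and that of C6-S1, 0.48, are about the same.

How far has each bond come? H3-O8 has covered 51% of the way to its product bond order at the transition state, and H3-C3 has covered 53% of the way to its product bond order. C6-S1 has covered 44% of the way to its product bond order. H3-C3 and H3-O8 are about equally far along at the transition state. On average the three forming and breaking bonds stand at 49% of their change in bond order at the transition state. The blind forecast that the transition state would be central holds: the transition state is central. Along the path H3-C3 and H3-O8 change together, and along the path the bonds change in one stage.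

Next we follow the charges, atom by atom, from the left end of the path to the saddle point. The sulfur carries 1.04 e on S1 at the reactant end of the path, then 0.68 e on S1 at the transition state. The oxygen carries -0.88 e on O8 at the reactant end of the path, then -0.69 e on O8 at the transition state. The methylene carbon has -0.38 e on C6 at the reactant end of the path, then -0.26 e on C6 at the transition state. The migrating atom has 0.15 e on H3 at the reactant end of the path, then 0.24 e on H3 at the transition state.

That leaves the energy, the last thing on our board. The level is ωB97M-V/def2-TZVP//B3LYP-D3(BJ)/def2-SVP in the gas phase and the energies are given in electronic energy, unless something else is named; a barrier is counted from the minimum at the reactant end of the path. The two ends of the path are separated by a reaction energy of 10.6 kcal/mol in electronic energy between the minima at the two ends of the path at ωB97M-V/def2-TZVP//B3LYP-D3(BJ)/def2-SVP in the gas phase. How high is the saddle point? The barrier in electronic energy above the minimum at the reactant end of the path in the gas phase, always with the saddle point and the minima on both sides as optimised at B3LYP-D3(BJ)/def2-SVP, comes to 21.6 kcal/mol at B3LYP-D3(BJ)/def2-SVP, 25.1 kcal/mol at B3LYP/6-31G(d), 28.0 kcal/mol at M06-2X/6-31G(d), 26.1 kcal/mol at ωB97X-D/def2-SVP and 32.3 kcal/mol at ωB97M-V/def2-TZVP. The blind forecast of 26.0 kcal/mol for the barrier in electronic energy above the minimum at the reactant end of the path at ωB97M-V/def2-TZVP//B3LYP-D3(BJ)/def2-SVP in the gas phase lies 6.3 kcal/mol under the calculated value.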